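Which bonds change in the acyl shift `COc1cccc(/[C:9](=[N:8]\C)[O:7][C:3](C)=O)c1>>COc1cccc([C:9]([N:8](C)[C:3](C)=O)=[O:7])c1`, and how high is the barrier of this step?

N8-C3 forms and O7-C3 breaks: one bond is made and one is lost. The two remaining changes belong to C9: C9-O7 rises to a double bond and C9-N8 drops to a single bond.

Now the reactant, atom by atom. C9 carries an aryl ring of six carbons, and that ring has a methoxy group meta to C9. C9 is double-bonded to N8 and single-bonded to O7. In the reactant N8 has two neighbours, C9 and the carbon of its methyl group. O7 links C9 to C3. C3 is the carbonyl carbon of an acetyl group, with a methyl group and a carbonyl oxygen of its own; that oxygen bears no label and stays a carbonyl oxygen on both sides of the arrow.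

The acetyl group is the part that travels. N8 and O7 are both attached to C9, and the acetyl group passes from one of these neighbours to the other. The drawn equation holds one molecule on each side, and the two structures are isomers. Neither bears a formal charge.

In the product N8 has three carbon neighbours: the methyl carbon, C3 and C9. C9 is a carbonyl carbon with O7 as its oxygen, and it remains joined to the aryl ring. N8 therefore carries two acyl groups, and the product is an imide. The aryl ring, the methoxy group and both methyl groups keep all their bonds. What remains open is the height of the barrier on the way from the one isomer to the other.

Energies are electronic, at B3LYP-D3(BJ)/def2-SVP; the barrier is counted from the minimum at the reactant end of the path; each number in a solvent rests on single points at the gas-phase geometries and is set against the gas phase; 0.5 kcal/mol or less counts as about the same.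

For this acetyl shift the calculation finds a barrier of 15.3 kcal/mol in the gas phase.

For acetonitrile, the conductor-like model lowers the barrier by 0.8 kcal/mol; SMD lowers it by 1.1 kcal/mol.

For toluene, the conductor-like model lowers the barrier by 0.4 kcal/mol; SMD lowers it by 1.1 kcal/mol: the first counts as about the same as in the gas phase.

In the conductor-like model the barrier comes out about the same in acetonitrile and in toluene: 0.4 kcal/mol apart.

By charge is meant the IAO charge.

The labelled atoms are C3, the carbonyl carbon of the acetyl group, O7, the oxygen between C3 and C9, N8, the nitrogen with the methyl group, and C9, the carbon on the aryl ring; at them N8-C3 forms, O7-C3 breaks, C9-O7 rises to a double bond and C9-N8 drops to a single bond.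

At the transition state the labelled atoms bear about as much charge, signs aside, as at the reactant end of the path.

In every 100 steps computed alike whose labelled atoms bear about as much charge, signs aside, at the transition state, acetonitrile in the conductor-like model lowers the barrier in 46, raises it in 18 and leaves it about the same in 36: this step belongs to the 46 with the lower barrier; in SMD acetonitrile lowers this step's barrier.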